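`CC(C)/[CH:2]=[S+:9]/[O-:4].C[C:8](c1ncco1)=[CH2:7]`

Take the ring of five atoms in which the bonds change: C2, S9, O4, C7 and C8. You can find all five in the reaction as drawn: `CC(C)/[CH:2]=[S+:9]/[O-:4].C[C:8](c1ncco1)=[CH2:7]>>CC(C)[C@@H:2]1[S:9][O:4][CH2:7][C@:8]1(C)c1ncco1`. The step drawn here, read from left to right, is a 1,3-dipolar cycloaddition of a sulfine (a thiocarbonyl oxide) to an alkene.

Let us go round those atoms one at a time. On the left you have two molecules, `CC(C)/[CH:2]=[S+:9]/[O-:4]` and `[CH2:7]=[C:8](C)c1ncco1`. In the first, C2 carries an isopropyl group and one hydrogen, and it is double-bonded to S9. S9 bears the formal positive charge, and O4, bonded to S9, bears the formal negative charge. So C2, S9 and O4 make up the dipole. In the second molecule, C8 carries a methyl group and an oxazole ring, and it is double-bonded to C7, a methylene end.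

What has to happen? Two bonds form: C2-C8 and O4-C7. Each one joins an end of the dipole to an end of the alkene, so a ring closes. C2-S9 drops to a single bond, and so does C8-C7. Now read the right-hand side, `CC(C)[C@@H:2]1[S:9][O:4][CH2:7][C@:8]1(C)c1ncco1`. There you can trace the ring from C2 to S9, on to O4, C7 and C8, and back to C2. The isopropyl group is still on C2, the methyl group and the oxazole ring are still on C8, and the formal charges are gone.

You need two conventions before we walk along the path. Energies are given in electronic energy at B3LYP-D3(BJ)/def2-SVP in the gas phase, unless something else is named, and a barrier is counted from the complex of the two partners. Also, charges are IAO charges and bond orders are Wiberg bond orders in the IAO basis.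

Put your eye on C2-C8 and O4-C7: at 2% of the stretch of the path in which the bonds change the electronic energy at B3LYP-D3(BJ)/def2-SVP in the gas phase is 5.1 kcal/mol above the complex of the two partners, with C2-C8 at 2.80 Å (bond order 0.04), O4-C7 at 2.49 Å (0.08).

Now, where does the transition state lie? The transition state comes at 48% of the stretch of the path in which the bonds change. Judged by how far the bond changes have come, the transition state is early.

And how high is it? The climb comes out as a barrier of 15.6 kcal/mol in electronic energy above the complex of the two partners at B3LYP-D3(BJ)/def2-SVP in the gas phase. Beside it stands a barrier of 24.4 kcal/mol in electronic energy above the complex of the two partners at ωB97M-V/def2-TZVP//B3LYP-D3(BJ)/def2-SVP in the gas phase. The path runs in one stage.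

Past the transition state, where do C2-C8 and O4-C7 stand? At 96% of the stretch of the path in which the bonds change the electronic energy at B3LYP-D3(BJ)/def2-SVP in the gas phase is 14.0 kcal/mol below the complex of the two partners, with C2-C8 at 1.82 Å (bond order 0.84), O4-C7 at 1.45 Å (0.95).

The point at 96% of that stretch is not the path's end: its energy stands 11.8 kcal/mol above the minimum at the product end of the path. For the step as a whole, the calculation gives a reaction energy in electronic energy between the minima at the two ends of the path at B3LYP-D3(BJ)/def2-SVP in the gas phase that comes to -25.8 kcal/mol. The def2-SVP basis is too small for the bonds of oxidised sulfur. B3LYP-D3(BJ)/def2-SVP puts this step's reaction energy too low: on the same geometries ωB97M-V/def2-TZVP gives -22.1 kcal/mol.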